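Let us put `CC[c:7]1[cH:3][c:4](N)[cH:9]o1` on the board next to `CC[C:7]12[CH:3]=[C:4](N)[CH:9]1O2` and begin where the forecaster began. To the forecaster, this was a five-membered ring closing in on itself. C7 and C9 are the two carbons bonded to the ring oxygen, and C7-C9 forms across the ring. As drawn, the product has a four-membered carbon ring and a three-membered ring with the oxygen, and the two rings share the new bond. C7 carries the ethyl group and C4 carries the amino group.

The forecaster reasoned that this was a four-electron ring closure forced to run in its unfavourable sense. It reasoned that no smooth way through would be open, so that the delocalisation of the ring would have to be given up before the new bond could pay anything back. The forecaster thought that the two small fused rings would make the product costly, and it concluded that the transition state should look like the product. The substituents were expected to change this only slightly. The forecaster argued that the amino group would feed electrons into the ring and would make the loss of delocalisation somewhat cheaper. The barrier was expected to stay very high all the same. For the geometry, the forecaster pictured both carbons strongly pyramidalised at the saddle point, so that the forming bond should already be quite short there.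

Now we turn to the computed path, and we start with the geometry. The optimised product has C7-C9 measuring 1.46 Å at the product end of the path. The optimised saddle point has C7-C9 measuring 1.96 Å at the transition state. On that distance, the forecast of 1.95 Å for C7-C9 was 0.01 Å too short, which counts as a hit.

How far has the bonding come by then? A word on definitions: the charges are IAO charges and the bond orders are of Wiberg's kind, in the IAO basis, at B3LYP-D3(BJ)/def2-SVP. The new contact shows a bond order of 0.45 for C7-C9 at the transition state, and C7-C9 has made 39% of its change in bond order. Around the carbon ring we read a bond order of 1.07 for C7-C3, a bond order of 1.54 for C4-C3 and a bond order of 0.98 for C4-C9. Along the path the bonds change in one stage. The two closing carbons also deserve a look at their charges. C7 goes from 0.18 e on C7 at the reactant end of the path to 0.37 e on C7 at the transition state. For C9 the pair is -0.08 e on C9 at the reactant end of the path and -0.27 e on C9 at the transition state. As for where the saddle point lies on the path, the blind forecast that the transition state would be late does not hold: this is an early transition state.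

That leaves the energies, and we fix our convention once: what follows is electronic energy at ωB97M-V/def2-TZVP on geometries from B3LYP-D3(BJ)/def2-SVP in the gas phase wherever nothing else is named, with each barrier counted from the minimum at the reactant end of the path. Between reactant and product the calculation gives a 56.8 kcal/mol reaction energy in electronic energy between the minima at the two ends of the path at ωB97M-V/def2-TZVP//B3LYP-D3(BJ)/def2-SVP in the gas phase. The climb to the saddle point comes out as an 89.8 kcal/mol barrier in electronic energy above the minimum at the reactant end of the path at ωB97M-V/def2-TZVP//B3LYP-D3(BJ)/def2-SVP in the gas phase. The blind forecast of 58.0 kcal/mol for the barrier in electronic energy above the minimum at the reactant end of the path at ωB97M-V/def2-TZVP//B3LYP-D3(BJ)/def2-SVP in the gas phase was 31.8 kcal/mol too low.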